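In `CC(=O)/[CH:2]=[N+:5](/C)[O-:3]`, C2 carries an acetyl group and is double-bonded to N5, and N5 bears a methyl group and the formally negative O3. In `C=CC[CH:1]=[CH2:4]`, C4 is a terminal methylene and C1 carries an allyl group. The step as drawn is `CC(=O)/[CH:2]=[N+:5](/C)[O-:3].C=CC[CH:1]=[CH2:4]>>C=CC[C@@H:1]1[O:3][N:5](C)[C@@H:2](C(C)=O)[CH2:4]1`.

As drawn, from left to right, this step is a 1,3-dipolar cycloaddition of a nitrone to an alkene.

Two bonds form, C2-C4 and O3-C1, while C2-N5 drops to a single bond and C4-C1 drops to a single bond. The product `C=CC[C@H]1C[C@H](C(C)=O)N(C)O1` holds a five-membered ring. The transition state in question is endo, with the acetyl carbonyl group s-trans to the reacting C2-N5 double bond.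

The forecaster reasoned that the acetyl group would lower the dipole's orbitals and make it more reactive than a simple alkyl nitrone. The forecaster assumed that the endo approach and the s-trans choice would add a cost to the barrier, and that the electronic activation would make up for it. For the energy of the whole step, the forecaster reasoned that the new sigma bonds would outweigh the pi bonds given up. It expected the lost conjugation between the acetyl group and the nitrone to offset part of that gain.

A figure for the climb needs a convention. Unless something else is named, an energy here is an electronic energy at ωB97M-V/def2-TZVP on geometries from B3LYP-D3(BJ)/def2-SVP in the gas phase and a barrier is counted from the separated molecules.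

For this saddle point the calculation arrives at a barrier that comes to 13.7 kcal/mol above the separated molecules, in electronic energy at ωB97M-V/def2-TZVP//B3LYP-D3(BJ)/def2-SVP in the gas phase. The blind forecast of 15.5 kcal/mol for the barrier in electronic energy above the separated molecules at ωB97M-V/def2-TZVP//B3LYP-D3(BJ)/def2-SVP in the gas phase proved 1.8 kcal/mol too high, which counts as a hit.

The two partners also form a complex at the reactant end, and that minimum offers a second zero. From there the path has a barrier that comes to 17.8 kcal/mol above the complex of the two partners, in electronic energy at ωB97M-V/def2-TZVP//B3LYP-D3(BJ)/def2-SVP in the gas phase. The two zeros can also be set side by side on the geometry's own level. Counted from the complex of the two partners the barrier in electronic energy at B3LYP-D3(BJ)/def2-SVP in the gas phase is 5.8 kcal/mol higher than counted from the separated molecules. The depth of the complex is no sharp number here: in a double-zeta basis close partners borrow each other's basis functions, and that lowers both the complex and the transition state by a few kcal/mol against the separated molecules.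

The same geometries can be taken to other levels. On the geometries optimised at B3LYP-D3(BJ)/def2-SVP, the saddle point's and those of the minima on both sides, the barrier in electronic energy above the separated molecules in the gas phase comes to 9.2 kcal/mol at B3LYP-D3(BJ)/def2-SVP, 8.9 kcal/mol at B3LYP-D3(BJ)/6-31G(d), 12.5 kcal/mol at M06-2X/6-311+G(d,p), 15.7 kcal/mol at ωB97X-D/def2-TZVP and 13.7 kcal/mol at ωB97M-V/def2-TZVP.

One comparison keeps the functional and changes the basis set: set against B3LYP-D3(BJ)/def2-SVP, B3LYP-D3(BJ)/6-31G(d)//B3LYP-D3(BJ)/def2-SVP moves the barrier, counted from the separated molecules, by 0.3 kcal/mol: the two values count as about the same; both barriers are in electronic energy in the gas phase. Two further comparisons change the functional as well. Set against B3LYP-D3(BJ)/def2-SVP, M06-2X/6-311+G(d,p)//B3LYP-D3(BJ)/def2-SVP raises the barrier, counted from the separated molecules, by 3.3 kcal/mol; both barriers are in electronic energy in the gas phase. In the second of them, set against B3LYP-D3(BJ)/def2-SVP, ωB97X-D/def2-TZVP//B3LYP-D3(BJ)/def2-SVP raises the barrier, counted from the separated molecules, by 6.5 kcal/mol; both barriers are in electronic energy in the gas phase.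

Two continuum treatments of each of two solvents come last. At B3LYP-D3(BJ)/def2-SVP, in electronic energy, a conductor-like polarizable continuum model of acetonitrile in place of the gas phase raises the barrier, counted from the separated molecules, by 2.0 kcal/mol, and at B3LYP-D3(BJ)/def2-SVP, in electronic energy, the SMD (solvation model based on density) continuum model of acetonitrile in place of the gas phase raises the barrier, counted from the separated molecules, by 2.0 kcal/mol. For the second solvent, at B3LYP-D3(BJ)/def2-SVP, in electronic energy, a conductor-like polarizable continuum model of toluene in place of the gas phase raises the barrier, counted from the separated molecules, by 1.1 kcal/mol, and at B3LYP-D3(BJ)/def2-SVP, in electronic energy, the SMD (solvation model based on density) continuum model of toluene in place of the gas phase raises the barrier, counted from the separated molecules, by 1.7 kcal/mol.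

Now the end of the path. The path closes with a reaction energy that comes to -31.2 kcal/mol between the minima at the two ends of the path, in electronic energy at ωB97M-V/def2-TZVP//B3LYP-D3(BJ)/def2-SVP in the gas phase. The same two minima also have a reaction energy that comes to -24.1 kcal/mol between the minima at the two ends of the path, in electronic energy at B3LYP-D3(BJ)/def2-SVP in the gas phase. The step as a whole has a reaction energy that comes to -35.4 kcal/mol between the separate, relaxed molecules of the two sides, in electronic energy at ωB97M-V/def2-TZVP//B3LYP-D3(BJ)/def2-SVP in the gas phase. The blind forecast of -28.0 kcal/mol for the reaction energy in electronic energy between the separate, relaxed molecules of the two sides at ωB97M-V/def2-TZVP//B3LYP-D3(BJ)/def2-SVP in the gas phase proved 7.4 kcal/mol too high.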